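The forecaster could see the drawn structures and the bonds that change, and it could see no energy, no length and no charge from the calculation. The reaction as drawn is `C=[C:2]=[CH:3]C.C[CH:9](C)[C:4](=O)O>>C=[C:2]([C@H:3](C)[C:4](=O)O)[CH:9](C)C`. Partner A is `C[CH:9](C)[C:4](=O)O`, which bears C4 and C9, and partner B is `C=[C:2]=[CH:3]C`, which bears C2 and C3. In the acid, C9 carries two methyl groups and is joined to the carboxyl carbon C4. In the allene, C2 is the central carbon, bonded to a methylene end and to C3, and C3 carries a methyl group. Reading across the arrow, C9-C4 breaks, while C9-C2 and C4-C3 form as new bonds, and C3-C2 drops to a single bond. The product therefore has C2 bearing an isopropyl group and a double bond to the methylene end, and C3, now a stereocentre, bearing the methyl group and the carboxyl group. At the transition state the reacting atoms form a ring of four atoms.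

The forecaster reasoned that this is a four-centre insertion of a cumulated double bond into an unactivated carbon-carbon sigma bond. It argued that no heteroatom lone pair would help the forming bonds. It thought that the electrons of the sigma bond and the pi bond would have to pass through a geometry poor in orbital symmetry. The forecaster judged that neither partner would offer stabilisation. It concluded that these points should set the height of the barrier above the complex, and that one figure could stand for it. For the transition state, the forecaster pictured C9-C4 as stretched beyond its normal length and still unsevered. It expected C9-C2 to be still rather long, since a tertiary C9 would be approaching a doubly bonded carbon. The forecaster concluded that the transition state should sit near the middle of the path, with the bond being broken and the bond being made each partly done.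

Turning to the calculation, barriers are counted from the complex of the two partners; unless something else is named they are given in electronic energy, in the gas phase, at ωB97M-V/def2-TZVP//B3LYP-D3(BJ)/def2-SVP. A first figure is a barrier in electronic energy above the separated molecules at B3LYP-D3(BJ)/def2-SVP in the gas phase that comes to 87.3 kcal/mol. From the complex, the calculation arrives at a barrier in electronic energy above the complex of the two partners at ωB97M-V/def2-TZVP//B3LYP-D3(BJ)/def2-SVP in the gas phase that comes to 95.0 kcal/mol. The blind forecast of 75.0 kcal/mol for the barrier in electronic energy above the complex of the two partners at ωB97M-V/def2-TZVP//B3LYP-D3(BJ)/def2-SVP in the gas phase was 20.0 kcal/mol too low. The step as a whole comes with a reaction energy in electronic energy between the minima at the two ends of the path at ωB97M-V/def2-TZVP//B3LYP-D3(BJ)/def2-SVP in the gas phase that comes to -27.3 kcal/mol.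

The next question concerns what each partner pays in shape at the saddle point. The electronic distortion energy of partner A at B3LYP-D3(BJ)/def2-SVP in the gas phase, 67.3 kcal/mol, is larger than that of partner B, 19.3 kcal/mol. For the contact between the two, the calculation has an electronic interaction energy of 0.6 kcal/mol between the two distorted partners at the transition state at B3LYP-D3(BJ)/def2-SVP in the gas phase.

The orbitals of the partners come next. Partner B brings the HOMO of partner B at -6.9 eV at B3LYP-D3(BJ)/def2-SVP, and partner A brings the LUMO of partner A at 0.2 eV at B3LYP-D3(BJ)/def2-SVP. In the opposite pairing, partner A brings the HOMO of partner A at -7.5 eV at B3LYP-D3(BJ)/def2-SVP, and partner B brings the LUMO of partner B at 0.3 eV at B3LYP-D3(BJ)/def2-SVP. The gap from the HOMO of partner A to the LUMO of partner B at B3LYP-D3(BJ)/def2-SVP, 7.9 eV, is larger than the gap from the HOMO of partner B to the LUMO of partner A at B3LYP-D3(BJ)/def2-SVP, 7.1 eV.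

For charges and bonds from here on, by bond order is meant the Wiberg bond order in the IAO basis, by charge the IAO charge, at B3LYP-D3(BJ)/def2-SVP. Partner A has taken up 0.37 e of charge at the transition state, and partner B has given up 0.37 e of charge at the transition state. Atom by atom, the central allene carbon shows 0.02 e on C2 at the reactant end of the path and then 0.23 e on C2 at the transition state. The carboxyl carbon shows 0.53 e on C4 at the reactant end of the path and then 0.46 e on C4 at the transition state.

The geometry of the saddle point is the next matter. The bond that breaks shows C9-C4 measuring 1.52 Å at the reactant end of the path and then C9-C4 measuring 1.90 Å at the transition state. The forecast of 2.05 Å for C9-C4 was 0.15 Å too long, which counts as a hit. Attention moves to the new bond at C2, with C9-C2 measuring 1.53 Å at the product end of the path and C9-C2 measuring 2.41 Å at the transition state. The forecast of 2.20 Å for C9-C2 was 0.21 Å too short. The remaining new bond comes with C4-C3 measuring 1.62 Å and C4-C3 measuring 1.52 Å at the product end of the path.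

The same structure has a C9-C2 bond order of 0.19 at the transition state, a C9-C4 bond order of 0.57 and a C4-C3 bond order of 0.74. The allene bond has a C3-C2 bond order of 1.17. The path has a single stage. As for the sequence, along the path C4-C3 changes before C9-C2, and along the path C9-C4 lags behind C4-C3. The calculation assigns a synchronicity of 0.65 at the transition state. In terms of progress, C9-C2 stands at 19% of its change in bond order at the transition state, and C9-C4 stands at 40% of its change in bond order. C4-C3 stands at 78% of its change in bond order. The three forming and breaking bonds have made 46% of their change in bond order on average. The blind forecast that the transition state would be central holds: the transition state is central.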